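What sits on the reacting atoms? The reaction as drawn is `C[B:8](C)[CH2:7][C:4](C1CC1)=[O:6]>>C[B:8](C)[O:6][C:4](C1CC1)=[CH2:7]`. On the left the boron atom B8 carries two methyl groups and is bonded to the methylene carbon C7. C7 is bonded to the carbonyl carbon C4, and C4 bears the oxygen O6 and a cyclopropyl group. That cyclopropyl group is a ring of three carbons, and it stays intact as drawn on both sides of the arrow.

Where does the boron end up? In the product `C[B:8](C)[O:6][C:4](C1CC1)=[CH2:7]` B8 is bonded to O6 and keeps both of its methyl groups. C7 is now a methylene end, double-bonded to C4, and C4 still bears the cyclopropyl group. So the boron has exchanged a carbon partner for an oxygen partner, and the ketone on the left has become a boron enolate on the right.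

Which bonds must change? As drawn, B8, C7, C4 and O6 form a chain of four atoms, with boron at one end and oxygen at the other. The new bond joins those two ends, and the boron-carbon bond at the start of the chain is lost. The two links in between change their order: the carbon-carbon single bond becomes a double bond, and the carbon-oxygen double bond becomes a single bond. The methyl groups and the cyclopropyl group stay where they are drawn.

How high is the saddle point between these two structures?

Energies are electronic, at B3LYP-D3(BJ)/def2-SVP; the barrier is counted from the minimum at the reactant end of the path; each number in a solvent rests on single points at the gas-phase geometries and is set against the gas phase; 0.5 kcal/mol or less counts as about the same. The calculation finds a barrier of 8.1 kcal/mol in the gas phase for this passage of boron from C7 to O6.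

In the conductor-like model acetonitrile raises the barrier by 1.0 kcal/mol and toluene raises it by 0.5 kcal/mol: the second counts as about the same as in the gas phase. In SMD acetonitrile raises the barrier by 0.8 kcal/mol and toluene raises it by 0.5 kcal/mol: the second counts as about the same as in the gas phase. For each solvent the two continuum models, the conductor-like one and SMD, give barriers within 0.5 kcal/mol of each other.

What of the four atoms that carry the change?

Charges are IAO charges. The labelled atoms are the boron B8, the methylene carbon C7, the carbonyl carbon C4 and the oxygen O6: B8-O6 forms, B8-C7 breaks, C7-C4 rises to a double bond and C4-O6 drops to a single bond. At the transition state the labelled atoms bear about as much charge, signs aside, as at the reactant end of the path. Take 100 steps computed alike whose labelled atoms bear about as much charge, signs aside, at the transition state: acetonitrile in the conductor-like model lowers the barrier in 46 of them, leaves it about the same in 36 and raises it in 18; this step is among the 18 with the higher barrier; in SMD acetonitrile raises this step's barrier.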